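A: Start from `C/[CH:9]=[C:2](/N)[N:1](C)[C:3](=O)O`. N1 carries a methyl group, the carboxyl carbon C3 and the alkene carbon C2. C2 also bears an amino group and is doubly bonded to C9, which holds a methyl group and one hydrogen.

B: And the product?

A: `C[CH:9]([C:3](=O)O)/[C:2](N)=[N:1]/C`. The carboxyl group now sits on C9. So C3-C9 forms and N1-C3 breaks. In the drawing C2-C9 drops to a single bond, and N1-C2 rises to a double bond.

B: Four reacting atoms, then: N1, C2, C9 and C3. At the transition state they form a ring of four atoms. What would one say from the structures alone?

A: A forecaster who saw only the structures reasoned that a four-centre shift of the carboxyl group should cost a good deal of energy. It reasoned that the stabilisation between N1 and the carboxyl group would have to be given up. The forecaster thought that the two nitrogen substituents on C2 would stabilise positive character growing there, so it expected N1-C3 to loosen ahead of the closing of C3-C9.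

B: And the position of the top, and the shape of the path?

A: The forecaster judged that reactant and product should be roughly balanced in energy, so it expected a central transition state. It reasoned that the migrating group would never become a free species, so the path should run in one stage.

B: Then along the path. Conventions, please.

A: For the energies, barriers are counted from the minimum at the reactant end of the path; unless something else is named they are given in electronic energy, in the gas phase, at B3LYP-D3(BJ)/def2-SVP. For the bonds, by bond order is meant the Wiberg bond order in the IAO basis.

B: Where do C3 and C9 stand at the reactant end of the stretch?

A: In the calculation, at 1% of the stretch of the path in which the bonds change the electronic energy at B3LYP-D3(BJ)/def2-SVP in the gas phase is 11.0 kcal/mol above the minimum at the reactant end of the path, with C3-C9 at 2.98 Å (bond order 0.02), N1-C3 at 1.40 Å (1.03).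

B: Next look at the top of the profile and at the same two bonds there.

A: At the top, at 60% of that stretch the energy is 47.3 kcal/mol, with C3-C9 at 2.09 Å (bond order 0.42), N1-C3 at 1.51 Å (0.81).

B: How does that top place itself on the path?

A: On the position: the blind forecast that the transition state would be central does not hold: judged by how far the bond changes have come, the transition state is early.

B: Which of the two bonds moves ahead of the other?

A: Turning to the sequence, the forecast that N1-C3 would change before C3-C9 along the path has the numbers leaning against it: at the top they put C3-C9 ahead, though not by enough on every measure for a firm call.

B: Any intermediate stop on the way?

A: The forecast that the path would run in one stage holds: the path runs in one stage.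

B: How high is the climb?

A: The path's own profile has a 47.3 kcal/mol barrier in electronic energy above the minimum at the reactant end of the path at B3LYP-D3(BJ)/def2-SVP in the gas phase. A single-point energy on the same geometries yields a 48.1 kcal/mol barrier in electronic energy above the minimum at the reactant end of the path at ωB97M-V/def2-TZVP//B3LYP-D3(BJ)/def2-SVP in the gas phase.

B: And the height against the structures-only estimate?

A: As for the height, the blind forecast of 38.0 kcal/mol for the barrier in electronic energy above the minimum at the reactant end of the path at B3LYP-D3(BJ)/def2-SVP in the gas phase came out 9.3 kcal/mol too low.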